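The forecaster could see the structures, the bonds that change, the level and the medium. It could see no number of the calculation: no energy and no distance.

The reaction as drawn is `CNC(=O)[C@@H]1C[C@H:5]2[C:4](=O)[O:3][C@@H:7]1[CH:2]=[CH:6]2>>O=[C:4]=[O:3].CNC(=O)[C@@H]1C[CH:5]=[CH:6][CH:2]=[CH:7]1`. The step drawn here, read from left to right, is a retro-Diels-Alder loss of carbon dioxide from the bicyclic adduct of a 2-pyrone and an alkene.

What do the structures show? The reactant holds a six-membered carbon ring that carries the amide group. A bridge of C4 and O3 spans this ring from C5 to C7, and C4 also bears a carbonyl oxygen. The one double bond of the ring joins C2 and C6. Two bonds break, C5-C4 and C7-O3. On the drawn product side, C5-C6 rises to a double bond, C2-C7 rises to a double bond and C6-C2 drops to a single bond. O3-C4 rises to a double bond in the departing carbon dioxide.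

How high should the climb be? The forecaster reasoned that the two breaking bonds were ordinary single bonds. It reasoned that a very stable carbon dioxide and a conjugated diene would repay the cost of breaking them. The forecaster guessed one figure for the barrier.

How far should each bond stretch? The forecaster reasoned that C5-C4 was the weaker and longer of the two, but was probably mistaken to call it weaker, as the allylic ester bond C7-O3 should break at least as easily. It argued, mistakenly, that breaking C5-C4 first would place negative charge on the departing fragment and positive charge on the ring, a polarity that belongs to breaking C7-O3 first. The forecaster concluded that C5-C4 should be stretched more than C7-O3 at the transition state. The forecaster guessed a length for each of the two bonds.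

Where on the path should the transition state stand? The forecaster pictured both bonds stretched, with the ring and the carbon dioxide still short of their final shapes. The forecaster judged that the transition state would sit between the two extremes.

The bond lengths come next. The calculation locates a saddle point with a single imaginary frequency of 503i cm-1. The reactant has C5-C4 measuring 1.53 Å at the reactant end of the path. The optimised saddle structure has C5-C4 measuring 1.77 Å at the transition state. The forecast of 2.35 Å for C5-C4 came out 0.58 Å too long.

The carbon-oxygen bond is the second to examine. The reactant also has C7-O3 measuring 1.45 Å at the reactant end of the path, and the saddle structure has C7-O3 measuring 2.19 Å at the transition state. On this bond, the forecast of 2.05 Å for C7-O3 came out 0.14 Å too short, which counts as a hit. The guess that C5-C4 would be stretched more than C7-O3 did not hold.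

Distances leave open how the electrons have moved. The charges are IAO charges and the bond orders are of Wiberg's kind, in the IAO basis, at B3LYP-D3(BJ)/def2-SVP. On that scale the saddle structure has a bond order of 0.60 for C5-C4 at the transition state and a bond order of 0.26 for C7-O3. Around the ring it has a bond order of 1.26 for C5-C6, a bond order of 1.43 for C2-C7 and a bond order of 1.45 for C6-C2. The departing fragment has a bond order of 1.50 for O3-C4. C5-C4 has made 36% of its change in bond order, and C7-O3 has made 71% of its change in bond order. On average the two breaking bonds stand at 53% of their change in bond order. The blind forecast that the transition state would be central holds: this is a central transition state.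

What remains is the energy. Unless the sentence names something else, read every energy as electronic energy with zero-point energy at ωB97M-V/def2-TZVP on geometries from B3LYP-D3(BJ)/def2-SVP in the gas phase and every barrier as measured from the minimum at the reactant end of the path. The step as a whole comes with a reaction energy of -8.5 kcal/mol at ωB97M-V/def2-TZVP//B3LYP-D3(BJ)/def2-SVP in the gas phase, in electronic energy with zero-point energy, between the minima at the two ends of the path. The climb to the saddle point comes out as a 36.2 kcal/mol barrier at ωB97M-V/def2-TZVP//B3LYP-D3(BJ)/def2-SVP in the gas phase, in electronic energy with zero-point energy, above the minimum at the reactant end of the path. The blind forecast of 32.0 kcal/mol for the barrier in electronic energy with zero-point energy above the minimum at the reactant end of the path at ωB97M-V/def2-TZVP//B3LYP-D3(BJ)/def2-SVP in the gas phase came out 4.2 kcal/mol too low.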